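`CC(C)(C)[CH:5]=[N+:9]=[N-:8].C[C:4]#[CH:1]`

The carbon C5 of `CC(C)(C)[CH:5]=[N+:9]=[N-:8]` carries a tert-butyl group and one hydrogen atom, and it is doubly bonded to N9. N9 carries the formal positive charge and is doubly bonded in turn to the terminal nitrogen N8, which carries the formal negative charge. The second reactant, `C[C:4]#[CH:1]`, has a triple bond between C1 and C4; C1 is the terminal carbon and bears one hydrogen atom, while C4 bears a methyl group. The chain C5, N9, N8 has C5 and N8 at its two ends, with N9 between them. The change as drawn is `CC(C)(C)[CH:5]=[N+:9]=[N-:8].C[C:4]#[CH:1]>>CC(C)(C)[C@@H:5]1[N:9]=[N:8][C:4](C)=[CH:1]1`. The step drawn here, read from left to right, is a 1,3-dipolar cycloaddition of a diazo compound to an alkyne. Two bonds form, C5-C1 and N8-C4. They join the ends of the chain to the two carbons of the triple bond: C5 goes to the hydrogen-bearing C1, and N8 goes to the methyl-bearing C4. In the drawn product `C[C:4]1=[CH:1][C@H:5](C(C)(C)C)[N:9]=[N:8]1` the ring holds five atoms: C5, N9, N8, C4 and C1. C5 there carries the tert-butyl group, one hydrogen atom and single bonds to N9 and C1. C4 keeps its methyl group and C1 its hydrogen atom. In the drawing, C5-N9 drops to a single bond, C1-C4 goes from triple to double, and N9-N8 is double on both sides. The formal charges of the reactant chain are absent from the drawn product. Here the level is B3LYP-D3(BJ)/def2-SVP in the gas phase, energies are told in electronic energy and a barrier is measured from the complex of the two partners, save where something else is named. The bond orders are of Wiberg's kind, in the IAO basis. Where does the transition state lie? The transition state lies at 31% of the stretch of the path in which the bonds change. The atoms to look at on this stretch are C5 with C1 and N8 with C4. The point at 31% of the stretch of the path in which the bonds change has an electronic energy at B3LYP-D3(BJ)/def2-SVP in the gas phase of 15.8 kcal/mol above the complex of the two partners, with 2.26 Å for C5-C1 (bond order 0.30), 2.36 Å for N8-C4 (0.23). How high is the barrier? The calculation finds a barrier of 15.8 kcal/mol at B3LYP-D3(BJ)/def2-SVP in the gas phase, in electronic energy, above the complex of the two partners, alongside a barrier of 18.2 kcal/mol at ωB97M-V/def2-TZVP//B3LYP-D3(BJ)/def2-SVP in the gas phase, in electronic energy, above the complex of the two partners. Is the transition state early or late? Early or late is judged here by the bond orders: on average the two forming bonds have come 25% of their way at the transition state (early under 40%, late over 60%), which makes it early; the place on the way, in per cent of the stretch, is a second measure. The path runs in one stage. Then the bonds to look at are again C5-C1 and N8-C4. The point at 98% of the stretch of the path in which the bonds change has an electronic energy at B3LYP-D3(BJ)/def2-SVP in the gas phase of 43.0 kcal/mol below the complex of the two partners, with 1.56 Å for C5-C1 (bond order 1.00), 1.57 Å for N8-C4 (0.97). The point at 98% of that stretch is not the path's end: its energy stands 9.4 kcal/mol above the minimum at the product end of the path. The step as a whole has a reaction energy of -52.4 kcal/mol at B3LYP-D3(BJ)/def2-SVP in the gas phase, in electronic energy, between the minima at the two ends of the path.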